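`C[C:9]#[N+:6][S-:5].CC[CH:3]=[C:4](C)C`

Question: what does exchanging the ethyl group on C3 for a formyl group do to the barrier and the transition state of the ring closure `C[C:9]#[N+:6][S-:5].CC[CH:3]=[C:4](C)C>>CC[C@@H:3]1[S:5][N:6]=[C:9](C)[C:4]1(C)C`?

Answer: both alkenes, `CC[CH:3]=[C:4](C)C` and `C[C:4](C)=[CH:3]C=O`, carry two methyl groups on C4 and one hydrogen on C3, and both meet `C[C:9]#[N+:6][S-:5]`. The group that varies sits directly on C3, an atom that gains a bond. Two bonds form, C9-C4 and S5-C3, while C4-C3 drops to a single bond and C9-N6 drops from a triple to a double bond. C4 and its methyl groups are the same in both members.

The forecaster reasoned that in the ethyl member both partners would have to distort with little charge-transfer stabilization to pay for it. The forecaster argued that conjugation of the formyl group with the double bond would pull down the empty orbital of the alkene. It also expected negative charge building at C3 to spread onto the carbonyl oxygen. The forecaster concluded that the formyl member would have the lower barrier and guessed the size of the gap.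

Energies are given in electronic energy at ωB97M-V/def2-TZVP//B3LYP-D3(BJ)/def2-SVP in the gas phase, unless something else is named, and a barrier is counted from the separated molecules. Concerning the two barriers, the blind forecast that the formyl member would have the lower barrier holds: the barrier in electronic energy above the separated molecules at ωB97M-V/def2-TZVP//B3LYP-D3(BJ)/def2-SVP in the gas phase for the formyl member, 11.0 kcal/mol, is lower than that for the ethyl member, 13.0 kcal/mol. As for the size of the gap, the blind forecast of 4.0 kcal/mol for the gap by which the formyl member would lie below the other, both barriers taken in electronic energy above the separated molecules at ωB97M-V/def2-TZVP//B3LYP-D3(BJ)/def2-SVP in the gas phase, came out 2.0 kcal/mol too large, which counts as a hit. Read from one member to the other, the barrier in electronic energy above the separated molecules at ωB97M-V/def2-TZVP//B3LYP-D3(BJ)/def2-SVP in the gas phase of the ethyl member lies 2.0 kcal/mol above that of the formyl member. With the method used for the geometries, the barrier in electronic energy above the separated molecules at B3LYP-D3(BJ)/def2-SVP in the gas phase for the ethyl member, 7.9 kcal/mol, is higher than that for the formyl member, 5.8 kcal/mol.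

Now the transition states. The transition state is early in both members. By bond order is meant the Wiberg bond order in the IAO basis, at B3LYP-D3(BJ)/def2-SVP. The optimised structures have 2.26 Å for C9-C4 and 2.77 Å for S5-C3 at the transition state of the ethyl member, beside 2.19 Å for C9-C4 and 2.74 Å for S5-C3 at the transition state of the formyl member. Taking S5-C3 on the carbon that bears the group, the two members are about the same in the S5-C3 distance and the mean share of their change in bond order that the two forming bonds have made, all at the transition state. How evenly do the two forming bonds change? The synchronicity at the transition state of the ethyl member, 0.95, is larger than that at the transition state of the formyl member, 0.83. Where does the step end? On the product side, the reaction energy in electronic energy between the separate, relaxed molecules of the two sides at ωB97M-V/def2-TZVP//B3LYP-D3(BJ)/def2-SVP in the gas phase for the ethyl member, -49.9 kcal/mol, is lower than that for the formyl member, -46.4 kcal/mol.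

Back at the transition state, C4 stands next to the carbon that bears the group, and C9-C4 at the transition state of the ethyl member, 2.26 Å, is longer than that bond at the transition state of the formyl member, 2.19 Å. Does the barrier go along with the C9-C4 distance at the transition state?

In this pair the lower barrier in electronic energy above the separated molecules at ωB97M-V/def2-TZVP//B3LYP-D3(BJ)/def2-SVP in the gas phase goes with the shorter C9-C4 distance at the transition state.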